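Among the bonds of `C[SiH:9](C)[C:7](C1CCCC1)=[O:6]>>C[SiH:9](C)[O:6][C:7]C1CCCC1`, one has to be made and one broken: Si9-O6 forms and Si9-C7 breaks. The step drawn here, read from left to right, is a 1,2-shift of silicon from carbon to oxygen in an acylsilane. The reactant `C[SiH:9](C)[C:7](=[O:6])C1CCCC1` is a carbonyl compound whose carbonyl carbon, C7, has three partners: O6 through a double bond, Si9 through a single bond, and one carbon of a cyclopentyl ring. O6 is terminal, bonded to C7 alone. Beyond C7, Si9 bears two methyl groups and one hydrogen. The saturated five-membered ring is attached to C7 through a single ring carbon, which carries one hydrogen of its own. In the product `C[SiH:9](C)[O:6][C:7]C1CCCC1`, the new Si9-O6 bond makes O6 a bridge between Si9 and C7, and C7-O6 drops to a single bond. C7 now bears two bonds, to O6 and to the ring carbon, and is a carbene carbon as drawn. Gas phase, electronic energies, barriers from the reactant at its lowest located minimum; the geometries come from B3LYP-D3(BJ)/def2-SVP. This step's barrier is 37.4 kcal/mol at B3LYP-D3(BJ)/def2-SVP and 30.2 kcal/mol at ωB97M-V/def2-TZVP: it moves by -7.2 kcal/mol. Over 87 steps of the class, computed alike, that change has a median of -7.0 kcal/mol; its middle eight tenths run from -7.7 kcal/mol to -6.7 kcal/mol: this step lies inside that span. The barrier at B3LYP-D3(BJ)/def2-SVP with the class's median added came within 0.7 kcal/mol of the barrier at ωB97M-V/def2-TZVP in eight of ten or more of these steps: allow for as much on a next step of the class. If nothing is added, this step's barrier at B3LYP-D3(BJ)/def2-SVP is 7.2 kcal/mol off the one at ωB97M-V/def2-TZVP; once the median is added the distance is 0.2 kcal/mol (the sum: 30.4 kcal/mol): within the allowance. The 87 steps counted do not include this step.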